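The bonds to be made and broken in `CC(=O)OC[C:7](=[CH2:3])[N-:9][N+:6]#[C:4]C>>CC(=O)OC[C:7]1=[N:9][N:6]=[C:4](C)[CH2:3]1` are these: C4-C3 forms and joins the two ends of the chain, C4-N6 goes from a triple to a double bond, N9-C7 rises to a double bond, C7-C3 drops to a single bond, and no bond breaks outright. The reactant is an open chain with its two formal charges on neighbouring nitrogens: N6 is positive and is triple-bonded to C4, while N9 is negative and links N6 to C7. C7 is the inner carbon of a terminal alkene, and C3 is its methylene end, with two hydrogens and no other group. On C4 sits a methyl group. On C7 sits an acetoxymethyl group, a methylene linked through oxygen to an acetyl group. The product has a new ring of five atoms and no formal charges. In it, C3 is a methylene between C4 and C7, and each of these two carbons now bears a double bond to nitrogen. We have computed 36 reactions of this reaction's class ourselves and counted them into a card (the numbers of one class's reactions, counted together); as drawn, each of them is a 1,5-electrocyclisation of an N-vinyl nitrile imine; they all start from an N-vinyl nitrile imine with methyl on the nitrile carbon and a group on the vinyl carbon that bears nitrogen. All energies here are electronic, at ωB97M-V/def2-TZVP//B3LYP-D3(BJ)/def2-SVP in the gas phase, and a barrier is measured from the minimum at the reactant end of the path. The card's barriers have a median of 14.4 kcal/mol; eight of ten lie between 12.4 kcal/mol and 15.4 kcal/mol. The card checks itself: one member is left out and estimated by the median of the rest, and so each in turn; the mean miss is 0.9 kcal/mol, and 86% of the members are met within two kcal/mol. For this reaction the estimate, the median of the other members, is 14.4 kcal/mol. Calculated, this reaction's barrier is 13.9 kcal/mol. That lies inside the span of the card's middle eight tenths. Estimate and calculation lie 0.5 kcal/mol apart, the estimate too high; on the mean the card errs by 0.9 kcal/mol, so this miss is the smaller. At the saddle point, C4-C3: between 2.40 Å and 2.48 Å in eight of ten of the card's reactions, 2.41 Å by the card's estimate, 2.42 Å in the calculation.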